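Four atoms make up the ring of the lactone in `O=[C:6]1[CH2:3]/[C:9](=C/c2ccoc2)[O:5]1>>O=[C:6]=[O:5].C(c1ccoc1)=[C:9]=[CH2:3]`: the methylene carbon C3, the carbonyl carbon C6, the ring oxygen O5 and the alkylidene carbon C9. The step drawn here, read from left to right, is a loss of carbon dioxide from a 4-alkylidene beta-lactone to an allene. C6 carries the exocyclic carbonyl oxygen and is bonded to C3 and to O5. C3 bears two hydrogens and links C6 to C9. C9 is bonded to O5 and carries an exocyclic double bond to a methine carbon, whose one substituent is a furan ring attached through a beta carbon. Two bonds of the ring break, C3-C6 and O5-C9, and the ring opens into two molecules. C6-O5 rises to a double bond, which gives `O=[C:6]=[O:5]`, with C6 now bearing two double bonds to oxygen. C3-C9 rises to a double bond, which gives `[CH2:3]=[C:9]=Cc1ccoc1`, with C9 bearing two double bonds, one to C3 and one to the methine carbon, and C3 a methylene end. Counted from the reactant at its lowest located minimum: electronic energies, gas phase, geometries from B3LYP-D3(BJ)/def2-SVP throughout. The barrier of this step: 47.2 kcal/mol at B3LYP-D3(BJ)/def2-SVP; 44.1 kcal/mol at B3LYP-D3(BJ)/def2-TZVP; the move, -3.1 kcal/mol. Eight of ten of the 60 steps of its class computed alike show a move between -4.1 kcal/mol and -2.8 kcal/mol, with a median of -3.6 kcal/mol: this step lies inside that span. What carries over to a next step computed alike is the barrier at B3LYP-D3(BJ)/def2-SVP plus the class's median, with an allowance of 0.8 kcal/mol, as an estimate of the barrier at B3LYP-D3(BJ)/def2-TZVP: in the class itself that held for eight of ten or more of the steps. Taken as it is, this step's barrier at B3LYP-D3(BJ)/def2-SVP misses the one at B3LYP-D3(BJ)/def2-TZVP by 3.1 kcal/mol; once the median is added the distance is 0.5 kcal/mol (the sum: 43.6 kcal/mol): within the allowance. This step belongs to the 60 steps counted. With the geometries unchanged, a better level, ωB97M-V/def2-TZVP, gives this step a barrier of 51.2 kcal/mol.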